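In `C[C:2](C)=[C:4]=O.CC[C:3](C)=[C:8]=O>>CC[C@@:3]1(C)[C:4](=O)[C:2](C)(C)[C:8]1=O`, two bonds have to be made, C2-C8 and C4-C3, while C2-C4 and C3-C8 each drop to a single bond. As drawn, from left to right, this step is a [2+2] cycloaddition of two ketenes to a cyclobutane-1,3-dione. One partner, `C[C:2](C)=[C:4]=O`, is a chain of two carbons and an oxygen joined by two consecutive double bonds: C2 carries two methyl groups and a double bond to C4, and C4 carries a double bond to oxygen. The other partner, `CC[C:3](C)=[C:8]=O`, has that same chain with a different pair of groups: C3 carries one methyl group, one ethyl group and a double bond to C8, and C8 carries a double bond to oxygen. None of the four labelled carbons bears a hydrogen, and neither molecule contains a ring. The pairing of the new bonds is crossed: each carbon with two alkyl groups bonds to the oxygen-bearing carbon of the other molecule. Both oxygens stay on their carbons, and the methyl and ethyl groups stay on the carbons that brought them. No atom leaves, and the product, `CC[C:3]1(C)[C:4](=O)[C:2](C)(C)[C:8]1=O`, contains every atom of the two molecules. What is new in it is a four-membered ring of C2, C4, C3 and C8. C4 and C8 are its two ketone carbons, separated by C2 on one side and by C3 on the other, and each keeps a double bond to oxygen beside its two ring bonds. C2 and C3 each bear four single bonds: two in the ring and two to their alkyl groups. Counted from the separated molecules: electronic energies, gas phase, geometries from B3LYP-D3(BJ)/def2-SVP throughout. 14.7 kcal/mol at B3LYP-D3(BJ)/def2-SVP, 18.6 kcal/mol at ωB97M-V/def2-TZVP: this step's barrier moves by +3.9 kcal/mol between the two. Of its class 99 steps are computed alike: for them that move has a median of +4.6 kcal/mol, and eight of ten lie between +3.6 kcal/mol and +5.9 kcal/mol: this step lies inside that span. The barrier at B3LYP-D3(BJ)/def2-SVP with the class's median added came within 1.3 kcal/mol of the barrier at ωB97M-V/def2-TZVP in eight of ten or more of these steps: allow for as much on a next step of the class. Held against this step: the sum, 19.3 kcal/mol, lies 0.7 kcal/mol from the barrier at ωB97M-V/def2-TZVP, 18.6 kcal/mol: inside the allowance.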